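Question: which bonds have to be made and broken, and between which labelled atoms, in `C[N-:4][N+:2]#[C:7]C(F)(F)F.N#C/[CH:8]=[CH:5]/C#N>>C[N:4]1[N:2]=[C:7](C(F)(F)F)[C@H:8](C#N)[C@H:5]1C#N`?

The step drawn here, read from left to right, is a 1,3-dipolar cycloaddition of a nitrile imine to an alkene.

Two bonds have to be made, C7-C8 and N4-C5. No bond between labelled atoms is broken outright: C7-N2, a triple bond on the left, is a double bond on the right, and C8-C5 drops to a single bond. The nitrile imine `C[N-:4][N+:2]#[C:7]C(F)(F)F` is an open chain of C7, N2 and N4, with a formal positive charge on N2 and a formal negative charge on N4. N4 has two neighbours, N2 and a methyl group, and C7 has two, N2 and a trifluoromethyl group. The alkene `N#C/[CH:8]=[CH:5]/C#N` is neutral and drawn trans, and C8 and C5 each carry one hydrogen and one cyano group. The product `C[N:4]1[N:2]=[C:7](C(F)(F)F)[C@H:8](C#N)[C@H:5]1C#N` is a neutral five-membered ring, running N4, N2, C7, C8, C5 and back to N4, with two adjacent nitrogens and three carbons. The formal charges of the chain are gone from it. N4 has C5 as a third neighbour on the product side, and C7 has C8 as a third. C8 and C5 are stereocentres there, each drawn with a defined configuration.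

Each reaction energy is taken between the separate, relaxed molecules of the two sides; the comparison is of electronic energies in the gas phase; one set of geometries, optimised at B3LYP-D3(BJ)/def2-SVP, serves both levels. From B3LYP/def2-SVP to B3LYP-D3(BJ)/def2-SVP this step's reaction energy goes from -52.3 kcal/mol to -60.1 kcal/mol, a shift of -7.8 kcal/mol. Within the class, over 323 counted steps, the same change of level shifts the reaction energy by -7.1 kcal/mol in the median, by -9.2 kcal/mol to -5.6 kcal/mol in eight of ten; this step is among those counted and lies inside that span. For a further step of this class, the estimate of the reaction energy at B3LYP-D3(BJ)/def2-SVP is the value at B3LYP/def2-SVP less 7.1 kcal/mol, usually to within 2.1 kcal/mol (how far that span reaches from its median); the margin is on the shift between the two levels alone, not on how accurate either level is. Worked on this step, -52.3 kcal/mol less 7.1 kcal/mol makes -59.4 kcal/mol, where B3LYP-D3(BJ)/def2-SVP gives -60.1 kcal/mol; the difference, 0.7 kcal/mol, is inside the margin.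

How often such an estimate holds was counted on some computed cases of the class; for further cases it may hold less often.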